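`C[N:5]=[C:6]=Nc1cc(F)cc(F)c1.C[C:2](=[O:7])[OH:9]`

The bonds N5-H9 and C6-O7 have to be made and the bond O9-H9 has to be broken in `C[N:5]=[C:6]=Nc1cc(F)cc(F)c1.C[C:2](=[O:7])[OH:9]>>C[NH:5]/[C:6](=N/c1cc(F)cc(F)c1)[O:7][C:2](C)=[O:9]`. As drawn, from left to right, this step is an addition of a carboxylic acid to a carbodiimide over a ring of six, giving the O-acylisourea.

What are the two molecules? The carbodiimide `C[N:5]=[C:6]=Nc1cc(F)cc(F)c1` has C6 between two nitrogens, with a double bond to each. One of these nitrogens is N5, which bears a methyl group. The other carries no label and bears a phenyl ring with a fluorine atom at each of its two meta positions. The partner is acetic acid, `C[C:2](=[O:7])[OH:9]`. Its carbon C2 bears a methyl group, a double bond to O7 and a single bond to O9, and O9 bears H9.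

Which atom of the acid meets which atom of the carbodiimide? The carbonyl oxygen O7 is the atom that bonds to C6, and the hydroxyl hydrogen H9 is the atom that ends on N5.

What becomes of the other bonds at these atoms? N5-C6 drops to a single bond. O7-C2 drops to a single bond as well, and C2-O9 rises to a double bond.

What is new in the product `C[NH:5]/[C:6](=N/c1cc(F)cc(F)c1)[O:7][C:2](C)=[O:9]`? C6 now bears O7, N5 and the nitrogen of the aryl group. N5 bears the former H9 and its methyl group. O7 links C6 to C2, which holds O9 as its carbonyl oxygen.

Geometries from B3LYP-D3(BJ)/def2-SVP; on them electronic energies in the gas phase, barriers from the separated molecules. This step's barrier reads 7.0 kcal/mol at B3LYP/def2-SVP and 2.2 kcal/mol at B3LYP-D3(BJ)/def2-SVP, a move by -4.8 kcal/mol. The 53 steps of its class computed alike show -4.8 kcal/mol in the median for that change, eight of ten between -5.6 kcal/mol and -4.3 kcal/mol: this step lies inside that span. For a next step computed alike, put the B3LYP-D3(BJ)/def2-SVP barrier at the B3LYP/def2-SVP barrier plus the class's median, allowance 0.8 kcal/mol: it held in eight of ten or more of these steps. Left as it stands, this step's 7.0 kcal/mol at B3LYP/def2-SVP lies 4.8 kcal/mol from its barrier at B3LYP-D3(BJ)/def2-SVP; the median puts the sum at 2.2 kcal/mol, a distance of 0.0 kcal/mol: within the allowance. This step is one of the 53 steps counted. B3LYP-D3(BJ)/def2-SVP puts this step's barrier too low: on the same geometries ωB97M-V/def2-TZVP gives 9.3 kcal/mol.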